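`COC[S@:5](C)=O.Clc1ccc([C:7](=[O:4])[O:3][OH:2])cc1`

I start with the drawing. S5 carries one oxygen, a methyl group and a methoxymethyl group. That is all the sulfur has around it, plus its lone pair. On the other molecule, C7 carries O4 as a carbonyl oxygen and O3 as a single-bonded oxygen. O3 is linked to O2, and O2 bears H2. C7 also sits on a benzene ring with a chlorine para to it.

Here is the reaction as drawn: `COC[S@:5](C)=O.Clc1ccc([C:7](=[O:4])[O:3][OH:2])cc1>>COC[S@:5](C)(=O)=[O:2].Clc1ccc([C:7]([OH:4])=[O:3])cc1`.

The step drawn here, read from left to right, is an oxidation of a sulfoxide to a sulfone by a peracid.

I read off the changes. S5-O2 forms and H2-O4 forms. O2-H2 breaks and O2-O3 breaks. O3-C7 rises to a double bond and C7-O4 drops to a single bond. Two bonds form and two break.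

How hard should this be from the structures alone? The forecaster reasoned that the oxygen on S5 would leave its lone pair less available. It reasoned that the methoxymethyl group would dampen the sulfur further. The forecaster expected the chlorine to make O2 a somewhat better electrophile and to lower the barrier slightly. The forecaster judged that these effects would leave a barrier above that of a plain thioether. The forecaster reasoned that a weak oxygen-oxygen bond would give way to a very strong sulfur-oxygen bond. It concluded that the reaction should be downhill.

Now I need a number. The level is ωB97M-V/def2-TZVP//B3LYP-D3(BJ)/def2-SVP in the gas phase and the energies are given in electronic energy, unless something else is named; a barrier is counted from the separated molecules.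

I commit to the barrier first. The calculation gives a barrier in electronic energy above the separated molecules at ωB97M-V/def2-TZVP//B3LYP-D3(BJ)/def2-SVP in the gas phase that comes to 15.9 kcal/mol.

The blind forecast of 17.0 kcal/mol for the barrier in electronic energy above the separated molecules at ωB97M-V/def2-TZVP//B3LYP-D3(BJ)/def2-SVP in the gas phase lies 1.1 kcal/mol over the calculated value and counts as a hit.

But where does the count start? I move the zero to the minimum that the two partners form. The climb now comes out as a barrier in electronic energy above the complex of the two partners at ωB97M-V/def2-TZVP//B3LYP-D3(BJ)/def2-SVP in the gas phase that comes to 21.2 kcal/mol.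

I ask the same question at the level that made the structures. Counted from the complex of the two partners the barrier in electronic energy at B3LYP-D3(BJ)/def2-SVP in the gas phase is 10.0 kcal/mol higher than counted from the separated molecules. The depth of the complex is no sharp number here: in a double-zeta basis close partners borrow each other's basis functions, and that lowers both the complex and the transition state by a few kcal/mol against the separated molecules.

That settles the zero for me. Now I hold the structures fixed and change the method. Keeping the structures of the saddle point and of the minima on both sides as B3LYP-D3(BJ)/def2-SVP gave them, the barrier in electronic energy above the separated molecules in the gas phase is 2.9 kcal/mol at B3LYP-D3(BJ)/def2-SVP, 17.3 kcal/mol at M06-2X/6-311+G(d,p), 19.3 kcal/mol at M06-2X/def2-TZVP, 6.6 kcal/mol at PBE0-D3(BJ)/def2-SVP and 15.9 kcal/mol at ωB97M-V/def2-TZVP.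

I take each change on its own, starting from the geometry's level. Here, in electronic energy in the gas phase, the change from B3LYP-D3(BJ)/def2-SVP to PBE0-D3(BJ)/def2-SVP//B3LYP-D3(BJ)/def2-SVP raises the barrier, counted from the separated molecules, by 3.7 kcal/mol. Next, in electronic energy in the gas phase, the change from B3LYP-D3(BJ)/def2-SVP to M06-2X/6-311+G(d,p)//B3LYP-D3(BJ)/def2-SVP raises the barrier, counted from the separated molecules, by 14.4 kcal/mol. Then, in electronic energy in the gas phase, the change from B3LYP-D3(BJ)/def2-SVP to M06-2X/def2-TZVP//B3LYP-D3(BJ)/def2-SVP raises the barrier, counted from the separated molecules, by 16.4 kcal/mol.

The medium is the last thing I vary. There are four cases, and I go through them one at a time. In the first, going from the gas phase to a conductor-like polarizable continuum model of toluene at B3LYP-D3(BJ)/def2-SVP, in electronic energy, moves the barrier, counted from the separated molecules, by 0.6 kcal/mol, which counts as about the same. In the second, going from the gas phase to the SMD (solvation model based on density) continuum model of toluene at B3LYP-D3(BJ)/def2-SVP, in electronic energy, raises the barrier, counted from the separated molecules, by 1.3 kcal/mol. In the third, going from the gas phase to a conductor-like polarizable continuum model of acetonitrile at B3LYP-D3(BJ)/def2-SVP, in electronic energy, raises the barrier, counted from the separated molecules, by 1.1 kcal/mol. In the fourth, going from the gas phase to the SMD (solvation model based on density) continuum model of acetonitrile at B3LYP-D3(BJ)/def2-SVP, in electronic energy, raises the barrier, counted from the separated molecules, by 1.6 kcal/mol.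

Now I follow the step to where it leads. I note a -63.6 kcal/mol reaction energy in electronic energy between the minima at the two ends of the path at B3LYP-D3(BJ)/def2-SVP in the gas phase. The path shows a -78.7 kcal/mol reaction energy in electronic energy between the minima at the two ends of the path at ωB97M-V/def2-TZVP//B3LYP-D3(BJ)/def2-SVP in the gas phase. The products give a -72.7 kcal/mol reaction energy in electronic energy between the separate, relaxed molecules of the two sides at ωB97M-V/def2-TZVP//B3LYP-D3(BJ)/def2-SVP in the gas phase.

The blind forecast of -57.0 kcal/mol for the reaction energy in electronic energy between the separate, relaxed molecules of the two sides at ωB97M-V/def2-TZVP//B3LYP-D3(BJ)/def2-SVP in the gas phase lies 15.7 kcal/mol over the calculated value.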